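Notes to self on this fork, written so I can rebuild it from the drawings.

Start with the drawing. `COCc1cccc([C:7]#[N+:1][S-:3])c1` carries an aryl ring on C7, and that ring also holds a methoxymethyl group meta to C7. C7 is triple-bonded to N1, N1 has the formal plus charge, and S3 on N1 has the formal minus charge. The reacting chain is C7, N1, S3: an aryl ring at the carbon end, and S3 carries no further group. The methoxymethyl group stands on none of the bonds that change. The partner is `Br[C:4]#[CH:2]`, a two-carbon alkyne. C4 carries the bromine and C2 carries the hydrogen.

Both partners have two distinct ends, and that opens two ways of joining them. On the substituted carbon at sulfur path, C7-C2 forms and S3-C4 forms. The bromine-bearing carbon ends up bonded to sulfur, and the product is `COCc1cccc(-[c:7]2[cH:2][c:4](Br)[s:3][n:1]2)c1`. On the substituted carbon at carbon path, C7-C4 forms and S3-C2 forms. The bromine-bearing carbon ends up bonded to the carbon with the aryl ring, and the product is `COCc1cccc(-c2nscc2Br)c1`. Each product as drawn holds a five-membered ring. The atoms are the same on both sides of the fork; only the pairing of the ends differs.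

Open questions for the paths. How far have the new bonds come at each transition state? Does one new bond run out in front of the other on either path? How high is each barrier, and what gap separates them?

For the progress figures below, bond orders are Wiberg bond orders in the IAO basis, at B3LYP-D3(BJ)/def2-SVP.

Take the fork with bromine-bearing carbon on sulfur. The optimised structure has C7-C2 at 2.33 Å and S3-C4 at 2.76 Å at the transition state of the substituted carbon at sulfur path. In terms of bond order, C7-C2 has covered 18% of the way to its product bond order, and S3-C4 has covered 17% of the way to its product bond order.

Now the fork with bromine-bearing carbon on the aryl-bearing carbon. Here the optimised structure has C7-C4 at 2.39 Å and S3-C2 at 2.66 Å at the transition state of the substituted carbon at carbon path. Again in terms of bond order, C7-C4 has covered 17% of the way to its product bond order, and S3-C2 has covered 21% of the way to its product bond order.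

Next, the heights. Energies are given in electronic energy at ωB97M-V/def2-TZVP//B3LYP-D3(BJ)/def2-SVP in the gas phase, unless something else is named, and a barrier is counted from the separated molecules. Setting the two paths side by side, going from the substituted carbon at sulfur path to the substituted carbon at carbon path lowers the barrier in electronic energy above the separated molecules at ωB97M-V/def2-TZVP//B3LYP-D3(BJ)/def2-SVP in the gas phase by 1.1 kcal/mol, from 11.9 kcal/mol to 10.8 kcal/mol. The substituted carbon at carbon path is favoured over the substituted carbon at sulfur path, of the paths computed.

What sets the two transition states apart? Start with where each one sits between the two sides of the reaction: the transition state is early in both paths. Is one new bond out in front on the sulfur fork? In the calculation, C7-C2 and S3-C4 are about equally far along at the transition state of the substituted carbon at sulfur path. And on the other fork? There, S3-C2 and C7-C4 are about equally far along at the transition state of the substituted carbon at carbon path.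

How do the two products compare in energy? The reaction energy in electronic energy between the separate, relaxed molecules of the two sides at ωB97M-V/def2-TZVP//B3LYP-D3(BJ)/def2-SVP in the gas phase on the substituted carbon at sulfur path, -90.6 kcal/mol, and that on the substituted carbon at carbon path, -90.4 kcal/mol, are about the same.

How far does the gap in barriers hang on the energy method? The barrier in electronic energy above the separated molecules at B3LYP-D3(BJ)/def2-SVP in the gas phase on the substituted carbon at sulfur path, 7.9 kcal/mol, and that on the substituted carbon at carbon path, 7.2 kcal/mol, are about the same.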